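`[Cl:5][C:4][Cl:8].CC(C)(c1c(F)c(F)c(F)c(F)c1F)[C:1]#[CH:6]>>CC(C)(c1c(F)c(F)c(F)c(F)c1F)[C:1]1=[CH:6][C:4]1([Cl:5])[Cl:8]`

`[Cl:5][C:4][Cl:8].CC(C)(C(F)(F)F)[C:1]#[CH:6]>>CC(C)(C(F)(F)F)[C:1]1=[CH:6][C:4]1([Cl:5])[Cl:8]`

The pair shown is made of two reactions of a single class: from left to right as drawn, an addition of a singlet carbene to an alkyne (a cyclopropene forms) each time.

One group is exchanged between the two structures: the pentafluorophenyl member carries a pentafluorophenyl ring, six carbons with five fluorine atoms, where the trifluoromethyl member carries a trifluoromethyl group, one carbon with three fluorine atoms. On the left-hand side of each reaction stand two separate molecules. One is the carbene, whose carbon C4 bears the chlorine atoms Cl5 and Cl8 and no third substituent. The other is a terminal alkyne: C6 bears a hydrogen, C1 bears a carbon with two methyl groups, and that carbon also bears the exchanged group. The right-hand side of each reaction holds one molecule, in which C1, C6 and C4 form a ring. Two bonds stand there that the left-hand side lacks, C4-C6 and C4-C1. No drawn bond is gone, and C6-C1, a triple bond on the left-hand side, is a double bond on the right-hand side. The exchanged group stands on none of the atoms whose bonds change. On the left-hand side it lies one carbon away from the alkyne carbon C1, across the carbon with the two methyl groups; on the right-hand side that same carbon separates it from the ring atom C1.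

For both members the reaction energy is taken between the separate, relaxed molecules of the two sides, right-hand side less left-hand side; two reaction energies within 1.0 kcal/mol of each other are too close to call; otherwise the more negative one is named as the lower; the four reaction energies are computed at B3LYP-D3(BJ)/def2-SVP for the gas phase; the same structures, optimised at B3LYP-D3(BJ)/def2-SVP, are used for both kinds of energy, and the harmonic frequencies come from that level; the zero-point-corrected energy of a molecule is its electronic energy together with what its harmonic vibrations hold at absolute zero.

In electronic energy the reaction energy of the pentafluorophenyl member is -75.6 kcal/mol and that of the trifluoromethyl member -74.4 kcal/mol, so that the pentafluorophenyl member lies 1.2 kcal/mol lower.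

In the zero-point-corrected energy the pentafluorophenyl member shows a reaction energy of -72.0 kcal/mol, the trifluoromethyl member one of -70.8 kcal/mol: the pentafluorophenyl member is lower in reaction energy by 1.2 kcal/mol.

On paper, the trifluoromethyl member's reaction forwards and the pentafluorophenyl member's backwards add up to an exchange, whose energy is the trifluoromethyl member's reaction energy less the pentafluorophenyl member's.

As the kind of energy changes, the pentafluorophenyl member's reaction energy shifts by +3.6 kcal/mol, the trifluoromethyl member's by +3.6 kcal/mol: the difference stays at +1.2 kcal/mol, the same to the tenth.

For 177 pairs from 135 reactions of the class, 0.1 kcal/mol is the median size of a difference's change, 3.7 kcal/mol that of a reaction energy's shift; in eight pairs out of ten the change is 0.2 kcal/mol or less; of 79 pairs with a lower member in electronic energy, that member is still the lower in the zero-point-corrected energy in 76, the other one in none, and the call is too close in 3; this pair is part of that count.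

For one more pair from the class, the difference in electronic energy serves as the estimate in the zero-point-corrected energy, to within 0.2 kcal/mol eight times out of ten; the ranking is kept in 76 of 79 ranked pairs; single reaction energies are shifted at least twice as much, 3.7 kcal/mol against 0.1 kcal/mol in the median; what is measured is the change of the kind of energy, not the error of the harmonic treatment.

In this pair the difference is the same to the tenth at both settings, within the rule's 0.2 kcal/mol; the pentafluorophenyl member stays the lower member, in electronic energy and in the zero-point-corrected energy.

How often such an estimate holds was counted on some computed cases of the class; for further cases it may hold less often.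

On the same geometries the more reliable ωB97M-V/def2-TZVP gives electronic reaction energies of -69.3 kcal/mol for the pentafluorophenyl member and -68.4 kcal/mol for the trifluoromethyl member.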